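`CS[C@]1(C)C[C@@H:5]2[CH:7]=[N:1][C@H:2]1[N:6]=[N:8]2`

A methyl group and a methylthio group share one ring carbon next to C2, and a methylene group stands next to C5, in the reaction as drawn: `CS[C@]1(C)C[C@@H:5]2[CH:7]=[N:1][C@H:2]1[N:6]=[N:8]2>>CS[C@]1(C)C[CH:5]=[CH:7][N:1]=[CH:2]1.[N:8]#[N:6]`. As drawn, from left to right, this step is a retro-Diels-Alder loss of dinitrogen from the bicyclic adduct of an azine and an alkene.

What is the reactant? It is one bicyclic molecule with eight ring atoms. C5 and C2 are its bridgeheads, and each bears one hydrogen. Three bridges of two atoms each join them. In the first, N8 stands on C5 and N6 stands on C2, and these two nitrogen atoms share a double bond. In the second, C7 stands on C5 and N1 stands on C2, and these two atoms also share a double bond, with one hydrogen on C7. The third bridge is the methylene group on C5 and the fully substituted carbon on C2.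

Which bonds are lost? C5-N8 breaks and N6-C2 breaks, and these two bonds are all that tie the nitrogen bridge to the bridgeheads. No bond forms between atoms that were apart in the reactant.

Which bonds change their order? N8-N6 rises to a triple bond, and these two atoms leave as dinitrogen, `N#N`. C5-C7 rises to a double bond. C2-N1 rises to a double bond. N1-C7 drops to a single bond.

What is new in the other product, `CS[C@@]1(C)[CH:2]=[N:1][CH:7]=[CH:5]C1`? It has a single six-membered ring with one nitrogen atom in it. C5 and C7 are now alkene carbons with one hydrogen each, C2 is an imine carbon with one hydrogen, and N1 bears no hydrogen. The bridgeheads C5 and C2 are no longer stereocentres, while the carbon with the methyl and methylthio groups remains one.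

Counted from the reactant at its lowest located minimum; in this class one molecule passes through the saddle point; all at B3LYP-D3(BJ)/def2-SVP, geometries and harmonic frequencies too, as an ideal gas at 298.15 K and 1 atm. The Gibbs free energy of activation is the electronic barrier plus the changes in zero-point energy and thermal enthalpy, plus the entropy term, which is minus the temperature times the change in entropy. In electronic energy 6.7 kcal/mol, in free energy 4.9 kcal/mol: this reaction's correction comes to -1.8 kcal/mol. The entropy term alone comes to -0.2 kcal/mol: a single molecule keeps its translation and nearly all its rotation on the way to the saddle point. 214 reactions of the class are counted: their median correction is -2.2 kcal/mol, and four of five run from -2.4 kcal/mol to -1.9 kcal/mol; here it lies over that range. What to try on a further reaction of the class: take off 2.2 kcal/mol, allow a margin of 0.3 kcal/mol; at least four cases in five stayed inside that. Here: 6.7 kcal/mol less 2.2 kcal/mol leaves 4.5 kcal/mol, against 4.9 kcal/mol computed: 0.4 kcal/mol apart, outside the margin.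

How often such an estimate holds was counted on some computed cases of the class; for further cases it may hold less often.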